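`C[C:9](N[O:3][CH:8]=O)=[O:7]`

The bonds at stake are C9-O3, C8-O7, C8-O3 and C9-O7, in the reaction `C[C:9](N[O:3][CH:8]=O)=[O:7]>>C[C:9]1([O:7][CH:8]=O)N[O:3]1`. The class of this step gathers steps that start from one molecule, drawn from two public data sets and recomputed at one level, in each of which, as here, two carbon-oxygen bonds form, a carbon-oxygen bond breaks and a carbon-oxygen double bond becomes a single bond. The class takes in which changing bonds share an atom and leaves out all else in a structure; in size the members go up to 10 non-hydrogen atoms. The reactant is an open chain with an acetyl group at one end, a formyl group at the other, and a nitrogen and an oxygen between them. C9 is the carbonyl carbon of the acetyl group: it bears a methyl group, the doubly bonded O7 and the nitrogen. The nitrogen carries one hydrogen and is singly bonded to O3. O3 is the bridge to C8, the formyl carbon, which bears one hydrogen and a doubly bonded oxygen of its own. In the step, C8-O3 breaks and C8-O7 forms: the formyl group passes from O3 to O7. C9-O3 forms as well, and C9-O7 drops to a single bond. At the saddle point the reacting atoms C9, O3, C8 and O7 form a ring of four atoms. New in the product is a three-membered ring of C9, the nitrogen and O3, with C9 bearing the methyl group and, outside the ring, O7 with its formyl group. B3LYP-D3(BJ)/def2-SVP, gas phase, for energies, geometries and harmonic frequencies alike; in this class one molecule passes through the saddle point, and both barriers count from the minimum at the reactant end of the path. The energy that vibrations keep at absolute zero, the zero-point energy, differs between starting point and saddle point: that difference is added to the electronic barrier. This step's barrier is 65.6 kcal/mol in electronic energy and 64.3 kcal/mol with zero-point energy: a correction of -1.3 kcal/mol. Among 65 steps of this class the correction runs from -3.2 kcal/mol to -1.1 kcal/mol in four cases of five, with -1.8 kcal/mol as its median; the step told here lies inside that range. With only the electronic barrier of a further step in hand: take off 1.8 kcal/mol, keep 1.4 kcal/mol as margin; at least four of five counted steps lay inside. The rule's answer for this step is 63.8 kcal/mol, the calculated barrier 64.3 kcal/mol; they part by 0.5 kcal/mol: inside the margin.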